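`CC[O:5][C:8]1(CC2CCC2)[N:1]=[N:4]1>>CC[O:5][C:8]CC1CCC1.[N:1]#[N:4]`

`CC[O:5][C:8]1(CCOC)[N:1]=[N:4]1>>CC[O:5][C:8]CCOC.[N:1]#[N:4]`

Taken from left to right as drawn, the one reaction is a loss of dinitrogen from a diazirine to a carbene and so is the other.

Both reactions start from a single molecule built on the same three-membered ring of C8, N1 and N4, with a double bond between N1 and N4 and an ethoxy group attached to C8 through O5. On the right-hand side of each reaction stand two molecules: dinitrogen, made of N1 and N4, and a carbene, in which C8 carries O5 and one carbon substituent. The bonds C8-N1 and C8-N4 break in both reactions, and the ring is gone on the right-hand side. N1-N4 rises to a triple bond. The one group that is changed lies in the carbon substituent on C8. That substituent has a methylene carbon bonded directly to C8. In the cyclobutyl member this methylene carbon bears a cyclobutyl group, a saturated four-membered carbon ring; in the methoxymethyl member it bears a methoxymethyl group, whose oxygen is bonded to a methyl group. On both sides of each reaction the changed group stands at this position, separated from C8 by that methylene carbon and attached to neither N1 nor N4.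

Only the level changes; the reaction energies stay electronic and in the gas phase; a difference of 1.0 kcal/mol or less is too close to call; above that, the lower reaction energy is the more negative or less positive one; the structures of reactants and products were optimised once, at B3LYP-D3(BJ)/def2-SVP, and both levels use them; either member's reaction energy is a difference between the separate, relaxed molecules of the two sides: right-hand side less left-hand side.

At B3LYP/def2-SVP the cyclobutyl member shows a reaction energy of 0.7 kcal/mol, the methoxymethyl member one of 3.3 kcal/mol: the cyclobutyl member is lower in reaction energy by 2.6 kcal/mol.

The cyclobutyl member has a reaction energy of 4.4 kcal/mol at B3LYP-D3(BJ)/def2-SVP, the methoxymethyl member one of 4.7 kcal/mol, 0.3 kcal/mol from each other: no lower member is named.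

Subtracting the cyclobutyl member's reaction energy from the methoxymethyl member's gives the energy of a formal exchange: the methoxymethyl member's reaction forwards, the cyclobutyl member's backwards.

From B3LYP/def2-SVP to B3LYP-D3(BJ)/def2-SVP, +3.7 kcal/mol is the shift of the cyclobutyl member's reaction energy and +1.4 kcal/mol that of the methoxymethyl member's; the difference between the two changes by 2.3 kcal/mol, from +2.6 kcal/mol to +0.3 kcal/mol.

The count for this class covers 102 pairs built from 78 reactions: signs aside, the median is 2.9 kcal/mol for a reaction energy's shift and 0.4 kcal/mol for a difference's change, and 1.3 kcal/mol bounds the change in eight pairs out of ten; of 71 pairs with a lower member at B3LYP/def2-SVP, that member is still the lower at B3LYP-D3(BJ)/def2-SVP in 55, the other one in 1, and the call is too close in 15; that count includes this pair.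

Given a further pair from this class, the difference at B3LYP/def2-SVP serves as the estimate at B3LYP-D3(BJ)/def2-SVP, to within 1.3 kcal/mol eight times out of ten; the lower member stays the lower in 55 of 71 pairs that can be ranked; for a single reaction energy the median shift is 2.9 kcal/mol, two times the difference's 0.4 kcal/mol or more; the 1.3 kcal/mol reflects how the differences scatter, not how accurate either level is.

Held against that rule, this pair's difference changes by 2.3 kcal/mol, outside the rule's 1.3 kcal/mol; the cyclobutyl member lies lower at B3LYP/def2-SVP, while at B3LYP-D3(BJ)/def2-SVP no lower member can be named.

How often such an estimate holds was counted on some computed cases of the class; for further cases it may hold less often.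

With the geometries unchanged, a better level, ωB97M-V/def2-TZVP, gives reaction energies of -1.5 kcal/mol for the cyclobutyl member and -0.5 kcal/mol for the methoxymethyl member. In electronic energy the step for the cyclobutyl member then lies too near zero to be called uphill or downhill.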